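Notes to self on what "the barrier" means for this nitrone and alkyne. Start with what sits where. In `C/[N+:3]([O-:1])=[CH:5]/c1ccc(F)cc1`, N3 bears the methyl group and O1, and C5 bears one hydrogen and the fluorophenyl ring. N3 carries the positive formal charge and O1 the negative one. In `c1cc([C:6]#[CH:7])co1`, C6 bears the furyl ring and C7 is the terminal carbon with its hydrogen.

The step as drawn: `C/[N+:3]([O-:1])=[CH:5]/c1ccc(F)cc1.c1cc([C:6]#[CH:7])co1>>C[N:3]1[O:1][CH:7]=[C:6](c2ccoc2)[C@H:5]1c1ccc(F)cc1`. The step drawn here, read from left to right, is a 1,3-dipolar cycloaddition of a nitrone to an alkyne. Two bonds form, C5-C6 and O1-C7, and C5-N3 drops to a single bond. The product has a ring of five atoms: O1, N3, C5, C6 and C7. C6-C7 is drawn there as a double bond, and the formal charges are gone.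

What should the climb cost? The forecaster reasoned that an alkyne would be a less willing partner for a nitrone than an activated alkene. It reasoned that a less polarizable pi system would hold the alkyne back. And what should come out at the end? The forecaster expected a downhill step. It reasoned that one pi bond from each partner would give way to two sigma bonds and a new carbon-carbon double bond. It assumed that the nitrone would shed its charge separation. It judged that an alkyne would release more energy here than an alkene.

Time for energies: here the level is ωB97M-V/def2-TZVP//B3LYP-D3(BJ)/def2-SVP in the gas phase, energies are told in electronic energy and a barrier is measured from the separated molecules, save where something else is named. The calculation finds a 16.1 kcal/mol barrier at ωB97M-V/def2-TZVP//B3LYP-D3(BJ)/def2-SVP in the gas phase, in electronic energy, above the separated molecules. On the climb, the blind forecast of 17.0 kcal/mol for the barrier in electronic energy above the separated molecules at ωB97M-V/def2-TZVP//B3LYP-D3(BJ)/def2-SVP in the gas phase proved 0.9 kcal/mol too high, which counts as a hit.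

Now the zero. The minimum at the reactant end of the path is the complex of the two partners, a second place to count from. Counted from that complex, the saddle point stands at a 22.7 kcal/mol barrier at ωB97M-V/def2-TZVP//B3LYP-D3(BJ)/def2-SVP in the gas phase, in electronic energy, above the complex of the two partners. Counted from the complex of the two partners the barrier in electronic energy at B3LYP-D3(BJ)/def2-SVP in the gas phase is 8.3 kcal/mol higher than counted from the separated molecules. One caution: in a basis of this size each partner borrows the other's basis functions once the two are close, which lowers the complex and the transition state by a few kcal/mol against the separated molecules (basis-set superposition).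

Next question: what happens to the same structures under other methods?

Keeping the structures of the saddle point and of the minima on both sides as B3LYP-D3(BJ)/def2-SVP gave them, the barrier in electronic energy above the separated molecules in the gas phase is 11.7 kcal/mol at B3LYP-D3(BJ)/def2-SVP, 16.8 kcal/mol at B3LYP-D3(BJ)/def2-TZVP, 13.3 kcal/mol at M06-2X/6-31G(d), 17.0 kcal/mol at ωB97X-D/6-311+G(d,p) and 16.1 kcal/mol at ωB97M-V/def2-TZVP. Taken one at a time, from B3LYP-D3(BJ)/def2-SVP to M06-2X/6-31G(d)//B3LYP-D3(BJ)/def2-SVP the barrier, counted from the separated molecules, rises by 1.6 kcal/mol; both barriers are in electronic energy in the gas phase. Next, from B3LYP-D3(BJ)/def2-SVP to B3LYP-D3(BJ)/def2-TZVP//B3LYP-D3(BJ)/def2-SVP the barrier, counted from the separated molecules, rises by 5.1 kcal/mol; both barriers are in electronic energy in the gas phase. And from B3LYP-D3(BJ)/def2-SVP to ωB97X-D/6-311+G(d,p)//B3LYP-D3(BJ)/def2-SVP the barrier, counted from the separated molecules, rises by 5.3 kcal/mol; both barriers are in electronic energy in the gas phase.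

Now where the step leads. The step delivers a -46.9 kcal/mol reaction energy at ωB97M-V/def2-TZVP//B3LYP-D3(BJ)/def2-SVP in the gas phase, in electronic energy, between the separate, relaxed molecules of the two sides. The blind forecast of -46.0 kcal/mol for the reaction energy in electronic energy between the separate, relaxed molecules of the two sides at ωB97M-V/def2-TZVP//B3LYP-D3(BJ)/def2-SVP in the gas phase proved 0.9 kcal/mol too high, which counts as a hit. The path shows a -39.3 kcal/mol reaction energy at ωB97M-V/def2-TZVP//B3LYP-D3(BJ)/def2-SVP in the gas phase, in electronic energy, between the minima at the two ends of the path. The path also shows a -35.3 kcal/mol reaction energy at B3LYP-D3(BJ)/def2-SVP in the gas phase, in electronic energy, between the minima at the two ends of the path.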